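Start with the rings. In `[C:1](=O)([NH:4]Cc1cc(Cl)ccc1)[C@@H:5]1CC[CH2:2][N:8]1[C:7]([CH2:6]C1CCCC1)=[O:3]`, case A, a pyrrolidine ring carries at C5 a carboxamide whose nitrogen leads through a methylene to a chlorophenyl ring, and its nitrogen N8 carries the carbonyl carbon C7, which reaches a cyclopentane ring through the methylene C6. In `[C@@H]1([CH2:15][N:11]([C:10](=[O:14])[c:9]2[cH:13]ccc(c2)-c2ccco2)[CH2:12]C(=C)C1)C(=O)Nc1ccc(cc1)Cl`, case B, a piperidine ring with an exocyclic methylene carries a carboxamide whose nitrogen sits directly on a chlorophenyl ring, and its nitrogen N11 carries the carbonyl carbon C10, which joins at C9 a benzene ring bearing a furan ring.

Each shows a rotation about the bond from carbon to nitrogen in a tertiary amide. In both drawings a carbonyl carbon sits on a ring nitrogen, and that nitrogen holds two ring carbons, one on each side of the axis. The origin of both energies and geometries is a neural network potential named OrbMol v2. At the moving part, case A has the methylene C6 on the carbonyl carbon and a carboxamide on the ring carbon C5, whereas case B has the aromatic carbon C9 on the carbonyl carbon and two ring methylenes, C12 and C15, on the nitrogen. These molecules differ in more than the groups beside the axis.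

Which neighbour faces the carbonyl oxygen? The side of O3 of case A is held by C5 at the outset and by C2 at the finish. At the outset the torsion angle O3-C7-N8-C2 of case A is about 175°, at the top 52°, at the finish about 0°, and the dihedral angle O3-C7-N8-C5 of case A moves from about 10° through -64° at the top to about 175°. At the top both groups on N8 of case A lean toward O3, one on each face of the carbonyl plane. What happens to the bond itself? At the outset C7-N8 of case A is 1.35 Å, at the top 1.44 Å, at the finish 1.36 Å, and the angle sum at N8 of case A is 359° at the outset, about 330° at the top and 360° at the finish. C7-O3 of case A goes from 1.23 Å at the outset to 1.21 Å at the top and to 1.22 Å at the finish, and C7-C6 of case A reads 1.50 Å at the top, against 1.51 Å at the outset and 1.52 Å at the finish. Does the rest of the molecule sit still? The group joined through C1-C5 of case A turns as well, and C7-C6 of case A turns as well on the way. The distance H4···O3 of case A reads 2.9 Å at the top, against 2.0 Å at the outset and 5.8 Å at the finish. Barriers count from the starting minimum, in gas-phase electronic energy. You face a climb of 20.3 kcal/mol to the saddle point for case A. Each barrier comes from one starting conformer only. The step of case A ends 6.1 kcal/mol above its start, leaving 14.2 kcal/mol for the reverse step of case A. The potential imitates ωB97M-V with def2-TZVPD.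

Now the other drawing. The side of O14 of case B is held by C12 at the outset and by C15 at the finish. The torsion O14-C10-N11-C15 of case B reads 61° at the top, against about 170° at the outset and about 10° at the finish, and at the outset the torsion O14-C10-N11-C12 of case B is about -10°, at the top -62°, at the finish about -175°. At the top C12 and C15 of case B straddle the carbonyl plane and lean toward O14. At the top C10-N11 of case B comes to 1.44 Å; it is 1.36 Å at the outset and 1.36 Å at the finish, and the sum of the three bond angles at N11 of case B reads about 330° at the top, against 360° at the outset and 360° at the finish. C10-O14 of case B moves from 1.22 Å through 1.21 Å at the top to 1.22 Å. And the aromatic ring on the carbonyl? The group joined through C10-C9 of case B turns as well, and at the top the twist about C10-C9 (zero when flat) of case B comes to about 5°; it is about 60° at the outset and about 55° at the finish. Here you find a saddle point 14.6 kcal/mol above the start for case B and a return barrier of case B of 12.5 kcal/mol. Each molecule has a single located saddle point here, and more may exist. The end of case B lies 2.1 kcal/mol above the start. Case A has the higher barrier, 5.7 kcal/mol above that of case B.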